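Start with the groups that sit on and next to the reacting atoms, and read them off the reaction as drawn: `C[Se@@:9](=[O:7])[CH2:5][CH2:8]CCl>>C[Se:9][OH:7].ClC[CH:8]=[CH2:5]`. As drawn, from left to right, this step is a selenoxide syn elimination. What do you see on the selenium of the reactant? Se9 carries three groups: a methyl group, the doubly bonded oxygen O7, and the methylene carbon C5. The selenium is drawn with a defined configuration. And what stands next to it? C5 is joined to C8, another methylene carbon. C8 bears two hydrogens, one of which is the named H8, and a chloromethyl group. The chlorine stands on the carbon next to C8, and none of that carbon's bonds change. You can now read the reactant as a chain of three carbons with the selenium at one end and the chlorine at the other.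

Which bonds change, then? Take them from the labels. The H8-C8 bond breaks and the H8-O7 bond forms, which moves this hydrogen from carbon to oxygen. The C5-Se9 bond breaks as well, and the selenium is cut from the chain. C8-C5 rises to a double bond, and Se9-O7 drops to a single bond.

What do you have at the end? Two separate molecules. In `C[Se:9][OH:7]`, Se9 bears the methyl group and O7, and O7 now bears the former H8. In `[CH2:5]=[CH:8]CCl`, the new double bond joins C5, now a methylene end, to C8, which bears one hydrogen and the chloromethyl group.

On geometries from B3LYP-D3(BJ)/def2-SVP throughout: electronic energies in the gas phase, with barriers from the reactant at its lowest located minimum. Between M06-2X/def2-TZVP and ωB97M-V/def2-TZVP this step's barrier moves by +0.8 kcal/mol: from 24.8 kcal/mol to 25.6 kcal/mol. Among the 35 steps of its class computed alike the median move is +0.9 kcal/mol; between +0.4 kcal/mol and +1.1 kcal/mol lie eight of ten: this step lies inside that span. Add the class's median to a barrier at M06-2X/def2-TZVP: in eight of ten or more of these steps the sum lay within 0.5 kcal/mol of the barrier at ωB97M-V/def2-TZVP; on a next step of the class allow for as much. For this step too the sum came within the allowance: 25.7 kcal/mol, 0.1 kcal/mol from its barrier at ωB97M-V/def2-TZVP; taken as it is, the barrier at M06-2X/def2-TZVP misses that at ωB97M-V/def2-TZVP by 0.8 kcal/mol; this step is itself among the 35 steps counted.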